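On seeing the two structures the forecaster thought first of a cyclic group transfer. Written out with its labels, the step is `[H]/N=[CH:2]\[O:4]C.[H]/[N:1]=[CH:5]/C(=C)C>>[H]/N=[CH:2]\[NH:1][CH:5](C(=C)C)[O:4]C`. Partner A is `[H]/N=[CH:2]\[O:4]C`, which bears C2 and O4, and partner B is `[H]/[N:1]=[CH:5]/C(=C)C`, which bears N1 and C5. In the drawing, C2 carries the methoxy oxygen O4 and a double bond to a nitrogen bearing hydrogen. N1 is doubly bonded to C5, and C5 carries the isopropenyl group. On the product side, N1 is bonded to both C2 and C5, C2 keeps its double bond to the other nitrogen, and C5 carries O4 next to the isopropenyl group. Reading across the arrow: N1-C2 forms, C5-O4 forms, O4-C2 breaks, and C5-N1 drops to a single bond.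

Now the reasoning, for the record. The forecaster reasoned that N1 would attack C2 while O4 would leave it and move onto C5. It reasoned that the nitrogen on C2 would help push the methoxy oxygen off. To the forecaster that should make C2 electrophilic. N1-C2 was thought to run ahead of the other changes. The isopropenyl group on C5 was thought to stabilise positive charge there. The forecaster reasoned that the oxygen would have to move while still partly bonded to C2. The forecaster expected the barrier to lie above that of a simple nucleophilic addition. It expected the barrier to stay below that of a forbidden pericyclic process because charge separation would ease the orbital problem. Because the N1-C2 bond would be advanced and the oxygen transfer would be unfinished, the forecaster concluded that the transition state should be central. The forecaster guessed a figure for the barrier and one for each new bond.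

On to the calculation. It locates a saddle point with a single imaginary frequency of 623i cm-1, and the path has a single stage. Lengths come next, bond by bond. The new bond to nitrogen ends up as N1-C2 measuring 1.38 Å at the product end of the path. At the saddle point the optimised structure has N1-C2 measuring 1.79 Å at the transition state, and the forecast of 1.60 Å for N1-C2 came out 0.19 Å too short. The new bond to oxygen ends up as C5-O4 measuring 1.41 Å at the product end of the path. For the same bond the saddle point has C5-O4 measuring 2.00 Å at the transition state. The forecast of 2.05 Å for C5-O4 came out 0.05 Å too long, which counts as a hit. The bond being given up starts from O4-C2 measuring 1.35 Å at the reactant end of the path and reaches O4-C2 measuring 1.77 Å at the transition state. C5-O4 at the transition state, 2.00 Å, is longer than O4-C2, 1.77 Å.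

Next the bonding, where bond orders are Wiberg bond orders in the IAO basis and charges are IAO charges. The two new bonds show N1-C2 with a bond order of 0.55 at the transition state and C5-O4 with a bond order of 0.30. The remaining two show O4-C2 with a bond order of 0.51 and C5-N1 with a bond order of 1.42. As for progress, N1-C2 stands at 47% of its change in bond order, and C5-O4 stands at 32% of its change in bond order. O4-C2 stands at 52% of its change in bond order. At the transition state, O4-C2 and N1-C2 are about equally far along. On average the three forming and breaking bonds stand at 44% of their change in bond order at the transition state, with a synchronicity of 0.86 at the transition state. The blind forecast that the transition state would be central holds: this is a central transition state. Charge moves between the molecules as well: partner A has taken up 0.20 e of charge at the transition state, and partner B has given up 0.20 e of charge at the transition state.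

Now the energies, where energies are given in electronic energy at B3LYP-D3(BJ)/def2-SVP in the gas phase, unless something else is named, and a barrier is counted from the separated molecules. Between the frontier orbitals of the two molecules, the gap from the HOMO of partner A to the LUMO of partner B at B3LYP-D3(BJ)/def2-SVP, 6.3 eV, is smaller than the gap from the HOMO of partner B to the LUMO of partner A at B3LYP-D3(BJ)/def2-SVP, 7.6 eV. Then the cost of reshaping the partners: the electronic distortion energy of partner B at B3LYP-D3(BJ)/def2-SVP in the gas phase, 5.7 kcal/mol, is smaller than that of partner A, 54.2 kcal/mol. Once both are in shape, the calculation has an electronic interaction energy of -6.6 kcal/mol between the two distorted partners at the transition state at B3LYP-D3(BJ)/def2-SVP in the gas phase. Three barriers remain to write down. One is a barrier of 62.5 kcal/mol in electronic energy above the separated molecules at M06-2X/def2-TZVP//B3LYP-D3(BJ)/def2-SVP in the gas phase. Another is a barrier of 60.3 kcal/mol in electronic energy above the separated molecules at ωB97M-V/def2-TZVP//B3LYP-D3(BJ)/def2-SVP in the gas phase. The third is a barrier of 53.3 kcal/mol in electronic energy above the separated molecules at B3LYP-D3(BJ)/def2-SVP in the gas phase, and the blind forecast of 36.0 kcal/mol for the barrier in electronic energy above the separated molecules at B3LYP-D3(BJ)/def2-SVP in the gas phase came out 17.3 kcal/mol too low.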